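`C[C:3]1=[N:1][O:4][C:9](O)([CH3:7])C1`

A: Start from the bonds. C7-C3 forms and C9-C7 breaks. Here is the whole step: `C[C:3]1=[N:1][O:4][C:9](O)([CH3:7])C1>>C[C:3]1([CH3:7])C[C-:9](O)[O+:4]=[N:1]1`.

B: Read it out for me from the reactant, `C[C:3]1=[N:1][O:4][C:9](O)([CH3:7])C1`.

A: A ring of five atoms holds C3, N1, O4, C9 and an unlabelled methylene carbon. C3 carries a methyl group and is drawn with a double bond to N1. N1 is joined to O4, and O4 to C9. C9 carries a hydroxyl group and the methyl carbon C7.

B: And the methyl carbon C7 ends up where?

A: On C3. In the product, `C[C:3]1([CH3:7])C[C-:9](O)[O+:4]=[N:1]1`, C3 bears two methyl groups, and C9 keeps only its hydroxyl group besides its two ring neighbours.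

B: The drawing of the product puts formal charges on two atoms.

A: Yes, a negative one on C9 and a positive one on O4, and the double bond is now drawn between O4 and N1. The bond from C3 to N1 is drawn single there.

B: What do the reacting atoms look like at the saddle point?

A: There C3, C7 and C9 form a ring of four atoms with the methylene carbon.

B: Then the question is how high the saddle point lies above the reactant. Under which convention are you quoting energies?

A: A single one throughout: unless something else is named, an energy here is an electronic energy at B3LYP-D3(BJ)/def2-SVP in the gas phase, and a barrier is counted from the minimum at the reactant end of the path.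

B: And the geometries, where do they come from?

A: The saddle point and the two minima beside it were optimised at B3LYP-D3(BJ)/def2-SVP, and the other levels are single points on those structures. For the geometry's own level the calculation gives an 80.9 kcal/mol barrier in electronic energy above the minimum at the reactant end of the path at B3LYP-D3(BJ)/def2-SVP in the gas phase.

B: How does the product end compare with the reactant end?

A: The calculation gives a 50.8 kcal/mol reaction energy in electronic energy between the minima at the two ends of the path at B3LYP-D3(BJ)/def2-SVP in the gas phase.

B: Now change the level while keeping the basis set. What does the barrier become?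

A: The calculation gives an 82.0 kcal/mol barrier in electronic energy above the minimum at the reactant end of the path at B3LYP/def2-SVP//B3LYP-D3(BJ)/def2-SVP in the gas phase. As for the difference, set against B3LYP-D3(BJ)/def2-SVP, B3LYP/def2-SVP//B3LYP-D3(BJ)/def2-SVP raises the barrier, counted from the minimum at the reactant end of the path, by 1.1 kcal/mol, both in electronic energy in the gas phase.

B: And the reaction energy there?

A: It comes out as a 51.6 kcal/mol reaction energy in electronic energy between the minima at the two ends of the path at B3LYP/def2-SVP//B3LYP-D3(BJ)/def2-SVP in the gas phase.

B: Next the two levels with the other basis set. Which one do you take up now?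

A: I take M06-2X/def2-TZVP, for which the calculation gives an 85.8 kcal/mol barrier in electronic energy above the minimum at the reactant end of the path at M06-2X/def2-TZVP//B3LYP-D3(BJ)/def2-SVP in the gas phase. Here set against B3LYP-D3(BJ)/def2-SVP, M06-2X/def2-TZVP//B3LYP-D3(BJ)/def2-SVP raises the barrier, counted from the minimum at the reactant end of the path, by 4.9 kcal/mol, both in electronic energy in the gas phase.

B: Its reaction energy?

A: The calculation gives a 54.1 kcal/mol reaction energy in electronic energy between the minima at the two ends of the path at M06-2X/def2-TZVP//B3LYP-D3(BJ)/def2-SVP in the gas phase.

B: That leaves one level. What barrier and what reaction energy does it give?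

A: The calculation gives an 84.9 kcal/mol barrier in electronic energy above the minimum at the reactant end of the path at ωB97M-V/def2-TZVP//B3LYP-D3(BJ)/def2-SVP in the gas phase, and for the two ends a 53.7 kcal/mol reaction energy in electronic energy between the minima at the two ends of the path at ωB97M-V/def2-TZVP//B3LYP-D3(BJ)/def2-SVP in the gas phase.

B: And how does that barrier stand against the geometry's own level?

A: In the calculation, set against B3LYP-D3(BJ)/def2-SVP, ωB97M-V/def2-TZVP//B3LYP-D3(BJ)/def2-SVP raises the barrier, counted from the minimum at the reactant end of the path, by 4.0 kcal/mol, both in electronic energy in the gas phase.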